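`[cH:1]1[cH:10][n:4][n:5][cH:6][n:3]1.C/[CH:2]=[CH:8]/C>>C[C@@H:2]1[C@@H:10]2[CH:1]=[N:3][C@@H:6]([N:5]=[N:4]2)[C@H:8]1C`

`[cH:1]1[cH:10][n:4][n:5][cH:6][n:3]1.C[Si](C)(C)/[CH:8]=[CH:2]/C>>C[Si](C)(C)[C@H:8]1[C@H:6]2[N:5]=[N:4][C@H:10]([CH:1]=[N:3]2)[C@@H:2]1C`

Read from left to right, both reactions drawn here are of one class: each is a Diels-Alder reaction of an azine with an alkene or allene.

The single change between the two structures lies on C8 of the alkene: the methyl member carries a methyl group there, and the trimethylsilyl member carries a trimethylsilyl group on that same atom, which gains a bond to C6. The rest of the drawing is shared. The azine is a six-membered triazine ring with the atoms in the sequence C1, C10, N4, N5, C6, N3, and it reacts across C6 and C10, the two carbons that stand opposite each other in the ring. The alkene has its double bond between C2 and C8, and C2 bears a methyl group in both members. Two bonds form, C10-C2 and C6-C8, and no bond breaks. C2-C8 drops to a single bond. Within the former ring, N4-N5 and C1-N3 each rise to a double bond, while C10-N4, N5-C6, C1-C10 and C6-N3 each drop to a single bond. Each product is a bicycle with bridgeheads C6 and C10, joined by three two-atom bridges: the azo unit N4-N5, the imine unit C1-N3, and the saturated pair C2-C8 that bears the substituents.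

The two barriers have the same kind of zero: the separated molecules; two barriers that lie 1.0 kcal/mol or less apart count as too close to call; one set of geometries, from B3LYP-D3(BJ)/def2-SVP, serves both levels; electronic energy and the gas phase apply to every barrier here.

At M06-2X/def2-TZVP, the methyl member has a barrier of 19.9 kcal/mol and the trimethylsilyl member one of 16.8 kcal/mol; the trimethylsilyl member's is the lower by 3.1 kcal/mol.

The methyl member's barrier stands at 20.4 kcal/mol and the trimethylsilyl member's at 17.1 kcal/mol at ωB97M-V/def2-TZVP; the trimethylsilyl member's is the lower by 3.3 kcal/mol.

Set against M06-2X/def2-TZVP, ωB97M-V/def2-TZVP moves the methyl member's barrier by +0.5 kcal/mol and the trimethylsilyl member's by +0.3 kcal/mol; the gap, the trimethylsilyl member's barrier less the methyl member's, goes from -3.1 kcal/mol to -3.3 kcal/mol: a move of 0.2 kcal/mol.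

Among 319 counted pairs that 277 reactions of the class form, the sizes of the moves have these medians: 0.4 kcal/mol for a barrier, 0.2 kcal/mol for a gap; for eight of ten gaps the move is 0.5 kcal/mol or less; of the 208 pairs whose gap is called at M06-2X/def2-TZVP, the order at ωB97M-V/def2-TZVP is the same in 192, the reverse in none and too close to call in 16; this pair is one of those counted.

Turning to a further pair of the class, the gap at ωB97M-V/def2-TZVP is usually found within 0.5 kcal/mol of the gap at M06-2X/def2-TZVP; the barriers themselves move at least twice as far: 0.4 kcal/mol in the median against 0.2 kcal/mol; these numbers are on the change of level alone, not on how true either level is.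

This pair's own move of the gap, 0.2 kcal/mol, lies within the 0.5 kcal/mol that covers eight cases of ten; and the order stands: the lower barrier is the trimethylsilyl member's at M06-2X/def2-TZVP and at ωB97M-V/def2-TZVP.

How often such an estimate holds was counted on some computed cases of the class; for further cases it may hold less often.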